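`C[C@H:1]1[CH:9]=[CH:7][CH2:8][N:2]=[N:3]1>>C/[CH:1]=[CH:9]/[CH:7]=[CH2:8].[N:2]#[N:3]`

`c1cc([C@H:1]2[CH:9]=[CH:7][CH2:8][N:2]=[N:3]2)co1>>c1cc(/[CH:1]=[CH:9]/[CH:7]=[CH2:8])co1.[N:3]#[N:2]`

The pair shown is made of two reactions of a single class: from left to right as drawn, a retro-Diels-Alder loss of dinitrogen from a 3,6-dihydropyridazine to a diene each time.

The same six-membered ring stands on the left-hand side of the methyl member and of the 3-furyl member. N2 and N3 sit side by side in it, joined by a double bond, with C1 bonded to N3 and C8 bonded to N2. C9 and C7 complete the ring through a double bond of their own. The right-hand side of each member has two separate molecules: dinitrogen and an open chain of four carbons, running C1, C9, C7, C8. Two bonds of the ring are gone on that side: C1-N3 breaks and C8-N2 breaks. N2-N3 is a triple bond in dinitrogen. In the chain, C1-C9 rises to a double bond, C7-C8 rises to a double bond, and C9-C7 drops to a single bond.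

One group is changed. The methyl member has a methyl group on C1, and the 3-furyl member has a 3-furyl group there, a five-membered oxygen ring joined to C1 through a ring carbon. The changed group therefore sits directly on an atom whose bonds change. On the left-hand side, C1 is a ring carbon bonded to N3. On the right-hand side, C1 is the end carbon of the chain, at the C1-C9 double bond, and C8 is the methylene end.

A difference of 1.0 kcal/mol or less is too close to call; above that, the lower reaction energy is the more negative or less positive one; the four numbers rest on the structures optimised at B3LYP-D3(BJ)/def2-SVP, on which the harmonic frequencies are computed at the same level; the reaction energies compared come from the single level B3LYP-D3(BJ)/def2-SVP, for the gas phase; a reaction energy is, for both members, the difference between the separate, relaxed molecules of the two sides, left-hand side subtracted from right-hand side; in the free energies the temperature is 298.15 K and each molecule is an ideal gas at 1 atm; where one molecule becomes two, vibration is traded for the free motion of a further molecule, and the entropy so gained puts the reaction energy in free energy below the electronic one.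

The methyl member's reaction energy in electronic energy amounts to -33.0 kcal/mol, the 3-furyl member's to -39.1 kcal/mol; the 3-furyl member's reaction energy is the lower of the two, by 6.1 kcal/mol.

The methyl member has a reaction energy of -48.1 kcal/mol in free energy, the 3-furyl member one of -54.0 kcal/mol; the two differ by 5.9 kcal/mol, with the 3-furyl member the lower.

The difference, the 3-furyl member's reaction energy less the methyl member's, is what a formal exchange would cost or give: the 3-furyl member's reaction forwards together with the methyl member's backwards.

From electronic energy to free energy, -15.1 kcal/mol is the shift of the methyl member's reaction energy and -14.9 kcal/mol that of the 3-furyl member's; that takes the difference from -6.1 kcal/mol to -5.9 kcal/mol: a change of 0.2 kcal/mol.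

Within the class (315 counted pairs from 253 reactions), signs aside, the median is 14.8 kcal/mol for a reaction energy's shift and 0.4 kcal/mol for a difference's change, and 0.8 kcal/mol bounds the change in eight pairs out of ten; for the 240 pairs that can be ranked in electronic energy, the ranking in free energy is the same in 216, reversed in none and too close to call in 24; this pair was itself counted.

If a further pair from the class is to be judged, the difference in free energy can be put equal to the one in electronic energy, a rule that is off by 0.8 kcal/mol or less eight times out of ten; the lower member stays the lower in 216 of 240 pairs that can be ranked; for a single reaction energy the median shift is 14.8 kcal/mol, two times the difference's 0.4 kcal/mol or more; the 0.8 kcal/mol reflects how the differences scatter, not how accurate the harmonic treatment is.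

In this pair the difference changes by 0.2 kcal/mol, within the rule's 0.8 kcal/mol; the ranking is the same both times: the 3-furyl member lies lower in electronic energy and in free energy.

How often such an estimate holds was counted on some computed cases of the class; for further cases it may hold less often.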